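`C[C:6]1=[C:8](c2ccccc2Cl)[CH2:1][N:2]=[N:4][CH2:7]1`

Good morning, everyone. Let us start with what you can read off the drawing. Count the ring atoms and you get six, four carbons and two nitrogens. C6 carries a methyl group and C8 carries an ortho-chlorophenyl group, and these two carbons share the ring's carbon-carbon double bond. Next to C8 sits C1, next to C6 sits C7, and both are methylene carbons. C1 is bonded to N2, C7 is bonded to N4, and N2 and N4 are joined by a double bond.

Here is the reaction as drawn: `C[C:6]1=[C:8](c2ccccc2Cl)[CH2:1][N:2]=[N:4][CH2:7]1>>C[C:6]([C:8](c1ccccc1Cl)=[CH2:1])=[CH2:7].[N:2]#[N:4]`.

As drawn, from left to right, this step is a retro-Diels-Alder loss of dinitrogen from a 3,6-dihydropyridazine to a diene.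

What do you see on the right of the arrow? N2 and N4 have left as dinitrogen, and the four carbons C1, C8, C6 and C7 form an open chain, with the methyl group on C6 and the ortho-chlorophenyl group on C8. Now list the bonds. C1-N2 breaks. C7-N4 breaks. C1-C8 rises to a double bond, and so does C6-C7. C8-C6 drops to a single bond. N4-N2 rises to a triple bond. That gives you two bonds to break and four bond orders to follow. The drawing leaves three things open for you: where the transition state lies, how high the climb is, and how the two breaking bonds move relative to each other.

Two conventions for the numbers ahead. Throughout, barriers are counted from the minimum at the reactant end of the path; unless something else is named they are given in electronic energy, in the gas phase, at B3LYP-D3(BJ)/def2-SVP. Also, bond orders are Wiberg bond orders in the IAO basis and charges are IAO charges.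

Where does the transition state lie? The transition state comes at 29% of the stretch of the path in which the bonds change, and judged by how far the bond changes have come, the transition state is early. Turn to C1-N2 and C7-N4: at 29% of the stretch of the path in which the bonds change the electronic energy at B3LYP-D3(BJ)/def2-SVP in the gas phase is 11.7 kcal/mol above the minimum at the reactant end of the path, with C1-N2 at 1.81 Å (bond order 0.60), C7-N4 at 1.88 Å (0.56).

How high is the climb? The calculation has a barrier of 11.7 kcal/mol in electronic energy above the minimum at the reactant end of the path at B3LYP-D3(BJ)/def2-SVP in the gas phase, and right beside it stands a barrier of 14.8 kcal/mol in electronic energy above the minimum at the reactant end of the path at ωB97M-V/def2-TZVP//B3LYP-D3(BJ)/def2-SVP in the gas phase.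

Do C1-N2 and C7-N4 change together or one after the other? Along the path C7-N4 and C1-N2 change together. Here are the two bonds one by one: C1-N2 is half changed at 36% of the stretch of the path in which the bonds change, and C7-N4 is half changed at 34% of that stretch.

Now take C1-N2 and C7-N4 once more: at 96% of the stretch of the path in which the bonds change the electronic energy at B3LYP-D3(BJ)/def2-SVP in the gas phase is 18.5 kcal/mol below the minimum at the reactant end of the path, with C1-N2 at 2.50 Å (bond order 0.06), C7-N4 at 2.51 Å (0.06).

At 96% of that stretch the path is not yet at its end: the energy there lies 11.1 kcal/mol above the minimum at the product end of the path. For the whole step, the calculation arrives at a reaction energy in electronic energy between the minima at the two ends of the path at B3LYP-D3(BJ)/def2-SVP in the gas phase that comes to -29.6 kcal/mol.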